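Which bonds have to be made and broken in `[CH2:2]=[O+:4][O-:7].Fc1ccccc1C[OH:8]>>Fc1ccccc1C[O:8][CH2:2][O:4][OH:7]`, what stands on each side, and what margin does a further step of this kind need?

As drawn, from left to right, this step is an addition of the O-H bond of a single water or alcohol molecule across a carbonyl oxide, computed in the gas phase.

C2-O8 and O7-H8 are the two new bonds, and O8-H8 is the one bond that breaks. C2-O4 drops to a single bond. Two molecules stand on the left. One is the parent carbonyl oxide, a chain of three atoms, C2, O4 and O7: C2 is a methylene end with two hydrogens, O4 bears the formal positive charge and O7 the formal negative charge. The other is ortho-fluorobenzyl alcohol: O8 carries H8 and a methylene group, and that methylene stands on a benzene ring whose neighbouring ring carbon bears a fluorine. One molecule stands on the right, a hydroperoxide with neither formal charge. H8 passes from O8 to O7, where it ends the chain as the hydrogen of the hydroperoxy group. C2 keeps its two hydrogens and is now bonded to the two oxygens O8 and O4. The chain of the product runs from the benzylic methylene through O8, C2, O4 and O7 to H8.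

The energies are electronic, in the gas phase; the two levels differ in how the energy is computed, not in the structures: the geometries are those of B3LYP-D3(BJ)/def2-SVP; a reaction energy is the difference between the separate, relaxed molecules of the two sides. At B3LYP-D3(BJ)/def2-SVP this step's reaction energy is -55.8 kcal/mol; at B3LYP-D3(BJ)/def2-TZVP it is -49.2 kcal/mol: a shift of +6.6 kcal/mol. For this class (95 counted steps), the same change of level shifts the reaction energy by +8.8 kcal/mol in the median, by +6.6 kcal/mol to +10.3 kcal/mol in eight of ten; this step is among those counted and lies at the lower end of that span. On a further step of the class, add 8.8 kcal/mol to the value at B3LYP-D3(BJ)/def2-SVP, and the result estimates that step's reaction energy at B3LYP-D3(BJ)/def2-TZVP; 2.2 kcal/mol is the margin, that span's farthest reach from its median; it is the shift's spread that the margin measures: how near either level comes to the true value is another matter. Worked on this step, -55.8 kcal/mol plus 8.8 kcal/mol makes -47.0 kcal/mol, against -49.2 kcal/mol at B3LYP-D3(BJ)/def2-TZVP; the difference, 2.2 kcal/mol, is inside the margin.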